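Question: through what transition state does the step `Fc1cc(F)cc([C:8]#[N+:2][CH2-:5])c1.CCC[C:4]#[N:6]>>CCC[C:4]1=[N:6][CH2:5][N:2]=[C:8]1c1cc(F)cc(F)c1` pass, how high is its barrier, and where does it end?

Start with the frontier orbitals, where partner A is `[CH2-:5][N+:2]#[C:8]c1cc(F)cc(F)c1`, which bears N2, C5 and C8, and partner B is `CCC[C:4]#[N:6]`, which bears C4 and N6. Partner A has the HOMO of partner A at -5.8 eV at B3LYP-D3(BJ)/def2-SVP and the LUMO of partner A at -1.9 eV at B3LYP-D3(BJ)/def2-SVP. Partner B has the HOMO of partner B at -8.9 eV at B3LYP-D3(BJ)/def2-SVP and the LUMO of partner B at 0.7 eV at B3LYP-D3(BJ)/def2-SVP. Setting the filled orbital of each partner against the empty orbital of the other yields two gaps: the gap from the HOMO of partner B to the LUMO of partner A at B3LYP-D3(BJ)/def2-SVP, 6.9 eV, is larger than the gap from the HOMO of partner A to the LUMO of partner B at B3LYP-D3(BJ)/def2-SVP, 6.4 eV. Which partner actually gives up electrons remains a question for the transition state.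

As drawn, from left to right, this step is a 1,3-dipolar cycloaddition of a nitrile ylide to a cyano group.

The drawn structures fix the bond changes. In partner A, N2 stands between C8 and C5, and this three-atom chain takes up both ends of the cyano group of partner B. C8, which carries the difluorophenyl ring, forms a new bond to C4, which carries the propyl chain. The methylene end C5 forms a new bond to N6. C4-N6 drops to a double bond, and so does N2-C8. The product as drawn holds a five-membered ring. Two questions are open. How far have the two new bonds come at the saddle point, and does either of them run ahead of the other?

By bond order is meant the Wiberg bond order in the IAO basis, by charge the IAO charge, at B3LYP-D3(BJ)/def2-SVP. The optimised saddle point has a single imaginary frequency of 345i cm-1 and 2.27 Å for C8-C4 and 2.32 Å for C5-N6 at the transition state. At the close of the path the calculation has a C8-C4 distance of 1.51 Å at the product end of the path and a C5-N6 distance of 1.44 Å. In terms of bonding, the bond order of C8-C4 at the transition state, 0.27, and that of C5-N6, 0.23, are about the same. Here the two forming bonds have made 24% of their change in bond order on average at the transition state, and C8-C4 and C5-N6 are about equally far along at the transition state. Along the path C8-C4 and C5-N6 change together, and along the path the bonds change in one stage. Where does this point lie between the two ends? The transition state is early. What has become of the bonds already present? The saddle point shows C4-N6 with a bond order of 2.60 at the transition state and C5-N2 with a bond order of 1.52.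

Which partner gives electrons? Partner A has given up 0.13 e of charge at the transition state, and partner B has taken up 0.13 e of charge at the transition state.

What does it cost to reach this structure? Unless something else is named, an energy here is an electronic energy at ωB97M-V/def2-TZVP on geometries from B3LYP-D3(BJ)/def2-SVP in the gas phase and a barrier is counted from the complex of the two partners. Bending each partner into shape comes first: the electronic distortion energy of partner A at B3LYP-D3(BJ)/def2-SVP in the gas phase, 14.2 kcal/mol, is larger than that of partner B, 8.2 kcal/mol. Against that cost stands an electronic interaction energy of -16.6 kcal/mol between the two distorted partners at the transition state at B3LYP-D3(BJ)/def2-SVP in the gas phase. For the whole climb, the calculation has a barrier of 16.5 kcal/mol above the complex of the two partners, in electronic energy at ωB97M-V/def2-TZVP//B3LYP-D3(BJ)/def2-SVP in the gas phase. And where does the step end? Beyond the saddle point comes a reaction energy of -54.4 kcal/mol between the minima at the two ends of the path, in electronic energy at ωB97M-V/def2-TZVP//B3LYP-D3(BJ)/def2-SVP in the gas phase.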